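`C[N:8]=[N+:7]=[N-:9].C[C:2]#[C:1]c1cccnc1>>C[n:8]1[n:7][n:9][c:1](-c2cccnc2)[c:2]1C`

`C=C[N:8]=[N+:7]=[N-:9].C[C:2]#[C:1]c1cccnc1>>C=C[n:8]1[n:7][n:9][c:1](-c2cccnc2)[c:2]1C`

One class holds both reactions shown: taken from left to right as drawn, either one is a 1,3-dipolar cycloaddition of an azide to an alkyne.

Single change between the two: the group on N8 is methyl in the methyl member and vinyl in the vinyl member. Left-hand side of each member: two molecules. One is an organic azide, its nitrogens running N8, N7, N9, with a formal plus on N7 and a formal minus on N9. The other is an alkyne, with C1 and C2 joined by a triple bond, a pyridine ring on C1 and a methyl group on C2. Right-hand side of each member: one molecule, a triazole, its five-membered ring running N8, N7, N9, C1, C2 and back to N8. New on the right: N8-C2 and N9-C1, the two bonds that close the ring. Gone on the right: the triple bond between C1 and C2, the drawn double bonds between N8 and N7 and between N7 and N9, and both formal charges. Those atom pairs are still linked, now by ring bonds. Position of the changed group: directly on N8, an atom whose bonds change. On the left-hand side N8 is the azide end that carries it. On the right-hand side N8 is the ring nitrogen between N7 and C2, with the group as its substituent.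

Only the kind of energy changes; level and medium stay B3LYP-D3(BJ)/def2-SVP and the gas phase; two reaction energies within 1.0 kcal/mol of each other are too close to call; otherwise the more negative one is named as the lower; for both members the reaction energy is taken between the separate, relaxed molecules of the two sides, right-hand side less left-hand side; neither kind of energy has structures of its own: structures and harmonic frequencies are those of B3LYP-D3(BJ)/def2-SVP; in the zero-point-corrected energy each molecule's electronic energy is raised by the zero-point energy of its harmonic vibrations.

In electronic energy, -73.7 kcal/mol is computed as the reaction energy of the methyl member, -69.6 kcal/mol as that of the vinyl member, so that the methyl member lies 4.1 kcal/mol lower.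

For the reaction energy in the zero-point-corrected energy the calculation returns -68.7 kcal/mol for the methyl member and -65.0 kcal/mol for the vinyl member, so that the methyl member lies 3.7 kcal/mol lower.

The vinyl member's reaction energy less the methyl member's equals the energy of an exchange on paper, in which the vinyl member's reaction runs forwards and the methyl member's backwards.

The step from electronic energy to the zero-point-corrected energy changes the reaction energy of the methyl member by +5.0 kcal/mol and that of the vinyl member by +4.6 kcal/mol; the difference reads +4.1 kcal/mol in electronic energy and +3.7 kcal/mol in the zero-point-corrected energy and so changes by 0.4 kcal/mol.

Within the class (420 counted pairs from 327 reactions), one reaction energy shifts by 5.0 kcal/mol and a pair's difference by 0.1 kcal/mol (median sizes); in eight pairs out of ten the difference changes by 0.3 kcal/mol at most; a lower member can be named in electronic energy in 264 pairs: in the zero-point-corrected energy the same member is lower in 255, the other in none, and the call is too close in 9; this pair is part of that count.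

For a pair of the class that was not counted, no correction is applied: the difference in electronic energy is taken over in the zero-point-corrected energy, and eight times out of ten that misses by 0.3 kcal/mol or less; of the 264 ranked pairs the ranking survives in 255; the 0.1 kcal/mol of a difference compares with 5.0 kcal/mol for a reaction energy on its own: at least double; the counts compare one setting with the other and give no verdict on the harmonic treatment.

Held against that rule, this pair's difference changes by 0.4 kcal/mol, outside the rule's 0.3 kcal/mol; and the methyl member keeps the lower reaction energy from electronic energy to the zero-point-corrected energy.

How often such an estimate holds was counted on some computed cases of the class; for further cases it may hold less often.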